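Look at `O=[C:7]([CH:1]=[N+:2]=[N-:8])[CH2:4]CC(F)F>>[N:8]#[N:2].O=[C:7]=[CH:1][CH2:4]CC(F)F` and name the bonds: C4-C1 forms, C4-C7 breaks, C1-N2 breaks. What does that do to the skeleton? C4 changes partner, from C7 over to C1, and C1 lets go of N2. N2 and N8 leave as `N#N`. C7-C1 rises to a double bond, the oxygen stays on C7, and the organic product is `O=C=CCCC(F)F`. Count them: one bond forms and two break. As drawn, from left to right, this step is a Wolff rearrangement.

Now, what do you want to know about this step? How high is the saddle point between these two ends? When somebody quotes "the barrier", what exactly is being quoted? Where does the step end in energy?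

A barrier is a difference between two energies, that of a saddle point and that of a starting minimum. Each of those energies comes from a chosen method on a chosen geometry. You have to say which before you quote anything. Let us fix that now: unless something else is named, an energy here is an electronic energy at ωB97M-V/def2-TZVP on geometries from B3LYP-D3(BJ)/def2-SVP in the gas phase, and a barrier is counted from the reactant at its lowest located minimum.

With that settled, the calculation arrives at a 33.6 kcal/mol barrier in electronic energy above the reactant at its lowest located minimum at ωB97M-V/def2-TZVP//B3LYP-D3(BJ)/def2-SVP in the gas phase. Can the same saddle point carry other numbers? Keep the structures and change only the method for the energy. Keeping the structures of the saddle point and of the minima on both sides as B3LYP-D3(BJ)/def2-SVP gave them, the barrier in electronic energy above the reactant at its lowest located minimum in the gas phase is 45.3 kcal/mol at B3LYP-D3(BJ)/def2-SVP, 41.6 kcal/mol at B3LYP/6-31G(d), 50.0 kcal/mol at PBE0-D3(BJ)/def2-SVP and 33.6 kcal/mol at ωB97M-V/def2-TZVP.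

How large is each shift from the method that made the geometries? Take two of them one at a time. Set against B3LYP-D3(BJ)/def2-SVP, B3LYP/6-31G(d)//B3LYP-D3(BJ)/def2-SVP lowers the barrier, counted from the reactant at its lowest located minimum, by 3.7 kcal/mol, both in electronic energy in the gas phase. Next, set against B3LYP-D3(BJ)/def2-SVP, PBE0-D3(BJ)/def2-SVP//B3LYP-D3(BJ)/def2-SVP raises the barrier, counted from the reactant at its lowest located minimum, by 4.8 kcal/mol, both in electronic energy in the gas phase.

Now the other end of the path. What energy belongs to the whole step? You meet a reaction energy in electronic energy between the minima at the two ends of the path at B3LYP-D3(BJ)/def2-SVP in the gas phase that comes to -21.8 kcal/mol. Beside it the calculation places a reaction energy in electronic energy between the minima at the two ends of the path at ωB97M-V/def2-TZVP//B3LYP-D3(BJ)/def2-SVP in the gas phase that comes to -32.0 kcal/mol.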